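The two reactants, `[CH3:5][N:1](C#N)[CH2:9][O:4]N` and `C[N:1]([CH3:5])[CH2:9][O:4]N`, differ in one group on N1: a cyano group in one member, a methyl group in the other. N1 is itself a reacting atom. In each reactant it carries the methyl carbon C5 and the methylene carbon C9, and C9 carries O4, whose other neighbour is an amino nitrogen. Set beside the products, the drawing of the cyano member reads `N#C[N:1]([CH3:5])[CH2:9][O:4]N>>N[O:4][CH3:5].N#C[N:1]=[CH2:9]`. C5-O4 forms, C5-N1 breaks, the bond between C9 and O4 breaks, and C9-N1 rises to a double bond. The four reacting atoms make a ring of four at the saddle point, and the varied group sits directly on one corner of that ring.

From the structures alone, the forecaster reasoned that the nitrogen lone pair has to push toward C9 while O4 is expelled. It reasoned that a methyl group would leave this lone pair available, whereas a cyano group would draw it into its own pi system. The forecaster thought that the cyano reactant would be stabilised by this conjugation, and that giving it up in part should cost energy. The forecaster judged that the cyano group could also help N1 to take up the electrons of the departing methyl bond, but that this should matter less. The two effects were expected to oppose each other, so the methyl member should come out below the other by a moderate margin.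

For the energies a convention is needed: what follows is electronic energy at B3LYP-D3/TZVP in the gas phase wherever nothing else is named, with each barrier counted from the reactant as the data set optimised it on its own. The energies are the RGD1 data set's own, at B3LYP-D3/TZVP; the set assigned each saddle point to its reaction with a trained classifier and reports no path followed from any of them at a DFT level; bond orders and charges are ours, at B3LYP-D3(BJ)/def2-SVP on the data set's geometries. On which member lies below the other: the blind forecast that the methyl member would have the lower barrier does not hold: the barrier in electronic energy at B3LYP-D3/TZVP in the gas phase (above the reactant as the data set optimised it on its own) for the methyl member, 86.4 kcal/mol, is higher than that for the cyano member, 74.3 kcal/mol. The calculation gives the difference directly: the barrier in electronic energy at B3LYP-D3/TZVP in the gas phase (above the reactant as the data set optimised it on its own) of the cyano member lies 12.1 kcal/mol below that of the methyl member. On the size of the gap: the blind forecast of 5.0 kcal/mol for the gap by which the methyl member would lie below the other, both barriers taken in electronic energy at B3LYP-D3/TZVP in the gas phase (above the reactant as the data set optimised it on its own), came out 17.1 kcal/mol too large.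

The two saddle points can now be set side by side, and for that bond orders are Wiberg bond orders in the IAO basis and charges are IAO charges, at B3LYP-D3(BJ)/def2-SVP on the data set's geometries. The varied group stands on N1. The bond to ask about next is C5-N1, and the calculation finds that at the transition state of the cyano member, C5-O4 is less advanced than C5-N1, and that at the transition state of the cyano member, C5-N1 is further along than O4-C9. Averaged over the bonds, the mean share of their change in bond order that the three forming and breaking bonds have made at the transition state of the cyano member, 37%, is smaller than that at the transition state of the methyl member, 46%. On position, the transition state of the cyano member is early, while the transition state of the methyl member is central. On how evenly the bonds change, the synchronicity at the transition state of the methyl member, 0.86, is larger than that at the transition state of the cyano member, 0.69. On where the step arrives energetically, the reaction energy in electronic energy at B3LYP-D3/TZVP in the gas phase (between the molecules of the two sides, each as the data set optimised it on its own) for the cyano member, 26.2 kcal/mol, is higher than that for the methyl member, 21.7 kcal/mol.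

The charges on the four ring atoms remain. At the substituted nitrogen, the charge on N1 at the transition state of the methyl member, -0.37 e, and that at the transition state of the cyano member, -0.38 e, are about the same. At the migrating carbon, the charge on C5 at the transition state of the methyl member, -0.24 e, is more negative than that at the transition state of the cyano member, -0.21 e. At the methylene carbon, the charge on C9 at the transition state of the cyano member, 0.05 e, is more positive than that at the transition state of the methyl member, 0.01 e. At the oxygen, the charge on O4 at the transition state of the cyano member, -0.24 e, is more positive than that at the transition state of the methyl member, -0.29 e. Which of these charges goes with the barrier in this pair?

In this pair the lower barrier in electronic energy at B3LYP-D3/TZVP in the gas phase goes with the less negative charge on O4 at the transition state.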